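`CC(=O)c1ccc(-[n:3]2[n:9][c:4](C)[o:6][c:5]2=O)cc1`

The bonds to watch are C4-O6 and N3-C5, both labelled in `CC(=O)c1ccc(-[n:3]2[n:9][c:4](C)[o:6][c:5]2=O)cc1>>CC(=O)c1ccc([N-:3][N+:9]#[C:4]C)cc1.O=[C:5]=[O:6]`. As drawn, from left to right, this step is a loss of carbon dioxide from a 1,3,4-oxadiazol-2(3H)-one to a nitrile imine.

On the left stands a single molecule, a five-membered ring with a phenyl group on one of its nitrogens. The ring is made of two nitrogens, two carbons and one oxygen. Around it, N3 is bonded to N9 and C5, C4 to N9 and O6, and C5 to O6. N3 carries the phenyl group, which has an acetyl group in the para position. C4 carries a methyl group, and C5 carries a carbonyl oxygen outside the ring.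

On the right stand two molecules. One is the open-chain nitrile imine, a line of atoms running from the phenyl group through N3 and N9 to C4 and its methyl group. N3 bears a formal negative charge in it, and N9 a formal positive charge. N3 has two neighbours here, the phenyl carbon and N9, and C4 has two as well, N9 and the methyl carbon. The other molecule is carbon dioxide, made of C5, O6 and the carbonyl oxygen, with C5 at its centre.

C4-O6 and N3-C5 break, and the ring is gone. On the product side, no new pair of atoms is joined. C5-O6 rises to a double bond in carbon dioxide, and C4-N9 is drawn as a triple bond in the nitrile imine.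

Only the level of the energy changes: the geometries are those of B3LYP-D3(BJ)/def2-SVP; a reaction energy is the difference between the separate, relaxed molecules of the two sides; all energies are electronic energies in the gas phase. For this step the calculation gives a reaction energy of 43.5 kcal/mol at B3LYP-D3(BJ)/def2-SVP and of 36.5 kcal/mol at B3LYP-D3(BJ)/def2-TZVP; the shift is -7.0 kcal/mol. Within the class, over 111 counted steps, the median shift is -7.5 kcal/mol and eight of ten fall between -7.9 kcal/mol and -6.9 kcal/mol; this step, one of those counted, lies inside that span. For a further step in this class, the estimate of the reaction energy at B3LYP-D3(BJ)/def2-TZVP is the value at B3LYP-D3(BJ)/def2-SVP less 7.5 kcal/mol, give or take 0.6 kcal/mol, as far as that span reaches from the median; that margin is on the change of level alone. For this step the rule yields 43.5 kcal/mol less 7.5 kcal/mol, that is 36.0 kcal/mol, where B3LYP-D3(BJ)/def2-TZVP gives 36.5 kcal/mol; 0.5 kcal/mol apart, inside the margin.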